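`Br/[CH:9]=[CH:3]/[CH2:5][N:8]=[N+:7]=[N-:4]`

Bromine sits on the alkene carbon C9 and the azide group on the methylene carbon C5, with C3 between them, in the reaction `Br/[CH:9]=[CH:3]/[CH2:5][N:8]=[N+:7]=[N-:4]>>Br[C@@H:9]([N:4]=[N+:7]=[N-:8])[CH:3]=[CH2:5]`. As drawn, from left to right, this step is a [3,3]-sigmatropic shift of an allylic azide (Winstein rearrangement). The reactant is an open chain of three carbons, and its C3-C9 double bond is drawn with bromine and C5 on opposite sides. Its azide group is attached through N8 and has N4 as its terminal atom. A new bond forms between N4 and C9, and the N8-C5 bond breaks. C5-C3 rises to a double bond and C3-C9 drops to a single bond, which gives the product a terminal methylene group at C5. In the product, the azide group is attached to C9 through N4, and N8 is its terminal atom. C9 carries bromine, hydrogen, N4 and C3, and the product is drawn as one enantiomer. One level serves throughout, B3LYP-D3(BJ)/def2-SVP, and the energies are electronic; no structure was relaxed in a solvent model: each such model acts on the gas-phase geometries as they are; as its zero a barrier has the reactant at its lowest located minimum. This step has a barrier of 27.6 kcal/mol in the gas phase and one of 26.8 kcal/mol in a conductor-like polarizable continuum model of toluene: the change of medium shifts the barrier by -0.8 kcal/mol. Looking at all 140 counted steps of this class, the median shift of the barrier is -0.9 kcal/mol; eight of ten lie between -1.4 kcal/mol and -0.4 kcal/mol; this step is one of the counted; it lies within that span. For a further step that belongs to this class, its barrier in the gas phase less 0.9 kcal/mol stands for the one in the conductor-like model of toluene; the margin on that is 0.5 kcal/mol, the span's greatest distance from the median; the margin is as wide as the shift scatters in the class and says nothing of a model's accuracy; the margin of this class is larger than half of its median shift (0.5 kcal/mol against 0.9 kcal/mol): in eight of ten counted steps the barrier shifts the same way, by -1.4 kcal/mol at one end and -0.4 kcal/mol at the other. On the present step 27.6 kcal/mol less 0.9 kcal/mol comes out at 26.7 kcal/mol, beside 26.8 kcal/mol computed in the conductor-like model of toluene; the gap, 0.1 kcal/mol, lies inside the margin; with nothing taken off the gap would be 0.8 kcal/mol.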